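In `FC(F)(F)c1ccc([C:2]([CH:5]=[C:9]=[O:8])=[O:1])cc1.C[C:6]#[CH:3]>>C[c:6]1[o:1][c:2](-c2ccc(C(F)(F)F)cc2)[cH:5][c:9](=[O:8])[cH:3]1`, the bonds that have to be made are O1-C6 and C9-C3. As drawn, from left to right, this step is a [4+2] cycloaddition of an alpha-oxoketene with an alkyne to a 4H-pyran-4-one.

One molecule, `[O:8]=[C:9]=[CH:5][C:2](=[O:1])c1ccc(C(F)(F)F)cc1`, supplies a row of four atoms: O1, C2, C5 and C9. O1 is the ketone oxygen, double-bonded to C2. C2 also bears a benzene ring, and that ring carries a trifluoromethyl group para to C2. C5 bears one hydrogen and links C2 to C9. C9 is the ketene carbon, double-bonded to both C5 and O8.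

The other molecule, `[CH:3]#[C:6]C`, is propyne, and it supplies two atoms, C6 and C3. A triple bond joins them. C6 bears the methyl group and C3 bears a hydrogen.

The two molecules join end to end, and the way round is fixed by the drawing: O1 bonds to C6, the alkyne carbon with the methyl group, and C9 bonds to C3, the alkyne carbon with the hydrogen. Every atom of both molecules stays in the product, and none of the bonds already present breaks outright. Their orders change instead. O1-C2 drops to a single bond, C2-C5 rises to a double bond, and C5-C9 drops to a single bond. C6-C3 goes from a triple bond to a double bond.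

The product, `C[c:6]1[cH:3][c:9](=[O:8])[cH:5][c:2](-c2ccc(C(F)(F)F)cc2)[o:1]1`, has a new six-membered ring with O1 as its ring oxygen. C6 now bears O1 beside its methyl group, and C9 is the ring's carbonyl carbon, bearing O8 and bonded to C3.

Counted from the separated molecules: electronic energies, gas phase, geometries from B3LYP-D3(BJ)/def2-SVP throughout. Between B3LYP/def2-SVP and B3LYP-D3(BJ)/def2-SVP this step's barrier moves by -5.5 kcal/mol: from 17.1 kcal/mol to 11.6 kcal/mol. For that change the class's median is -5.9 kcal/mol over 47 steps computed alike; eight of ten lie between -7.9 kcal/mol and -5.5 kcal/mol; this step lies at the upper edge of that span. The barrier at B3LYP/def2-SVP with the class's median added came within 2.0 kcal/mol of the barrier at B3LYP-D3(BJ)/def2-SVP in eight of ten or more of these steps: allow for as much on a next step of the class. This step's own sum, 11.2 kcal/mol, misses its barrier at B3LYP-D3(BJ)/def2-SVP by 0.4 kcal/mol: within the allowance. With the geometries unchanged, a better level, ωB97M-V/def2-TZVP, gives this step a barrier of 19.3 kcal/mol.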